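`C[c:6]1[c:3]([O:10][CH2:11][CH:8]=[CH2:12])[cH:7][cH:9][cH:4][cH:13]1`

Six atoms carry the change in this rearrangement: O10, C11, C8, C12, C6 and C3. In the reactant `C[c:6]1[c:3]([O:10][CH2:11][CH:8]=[CH2:12])[cH:7][cH:9][cH:4][cH:13]1` they make an open chain. O10 is attached to the ring carbon C3, the allyl group runs from C11 through C8 to the terminal methylene C12, and C6, the ring neighbour of C3, bears a methyl group. In the product `C[C@:6]1([CH2:12][CH:8]=[CH2:11])[C:3](=[O:10])[CH:7]=[CH:9][CH:4]=[CH:13]1` the allyl group is attached to carbon. The bond C6-C12 forms and the bond O10-C11 breaks. C3-O10 rises to a double bond, and so does C11-C8, while C8-C12 drops to a single bond. C6 ends with four carbon neighbours: the methyl group, C12, C3 and C13. The carbocycle of the product is drawn as a dienone with localised double bonds at C7-C9 and C4-C13. At the saddle point the reacting atoms form a ring of six, and its shape is a boat.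

The saddle point and the minima on both sides were optimised at B3LYP-D3(BJ)/def2-SVP in the gas phase; every other level enters as a single point on those structures. Two questions are open for this case. How high is the barrier at each of the levels applied? By how much does each of them move the number away from the value of the geometry's own level?

On the convention of the energies, barriers are counted from the reactant at its lowest located minimum; unless something else is named they are given in electronic energy, in the gas phase, at B3LYP-D3(BJ)/def2-SVP. The calculation gives, for the geometry's own level, a barrier of 38.8 kcal/mol in electronic energy above the reactant at its lowest located minimum at B3LYP-D3(BJ)/def2-SVP in the gas phase. Keeping the name of the method and changing the basis set, the calculation gives a barrier of 36.5 kcal/mol in electronic energy above the reactant at its lowest located minimum at B3LYP-D3(BJ)/def2-TZVP//B3LYP-D3(BJ)/def2-SVP in the gas phase. Next comes a barrier of 49.9 kcal/mol in electronic energy above the reactant at its lowest located minimum at M06-2X/def2-SVP//B3LYP-D3(BJ)/def2-SVP in the gas phase. The fourth level yields a barrier of 43.1 kcal/mol in electronic energy above the reactant at its lowest located minimum at PBE0-D3(BJ)/def2-SVP//B3LYP-D3(BJ)/def2-SVP in the gas phase. The fifth yields a barrier of 45.4 kcal/mol in electronic energy above the reactant at its lowest located minimum at ωB97X-D/def2-TZVP//B3LYP-D3(BJ)/def2-SVP in the gas phase.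

The reaction energies are a separate matter. The calculation gives, at the geometry's own level, a reaction energy in electronic energy between the separate, relaxed molecules of the two sides at B3LYP-D3(BJ)/def2-SVP in the gas phase that comes to 12.8 kcal/mol. The same sequence of levels then provides a reaction energy in electronic energy between the separate, relaxed molecules of the two sides at B3LYP-D3(BJ)/def2-TZVP//B3LYP-D3(BJ)/def2-SVP in the gas phase that comes to 11.4 kcal/mol. It is succeeded by a reaction energy in electronic energy between the separate, relaxed molecules of the two sides at M06-2X/def2-SVP//B3LYP-D3(BJ)/def2-SVP in the gas phase that comes to 15.0 kcal/mol. Then comes a reaction energy in electronic energy between the separate, relaxed molecules of the two sides at PBE0-D3(BJ)/def2-SVP//B3LYP-D3(BJ)/def2-SVP in the gas phase that comes to 13.0 kcal/mol. The list closes with a reaction energy in electronic energy between the separate, relaxed molecules of the two sides at ωB97X-D/def2-TZVP//B3LYP-D3(BJ)/def2-SVP in the gas phase that comes to 10.3 kcal/mol.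

There remain the shifts of the barrier, taken in the same sequence. According to the calculation, in electronic energy in the gas phase, the change from B3LYP-D3(BJ)/def2-SVP to B3LYP-D3(BJ)/def2-TZVP//B3LYP-D3(BJ)/def2-SVP lowers the barrier, counted from the reactant at its lowest located minimum, by 2.4 kcal/mol. In electronic energy in the gas phase, the change from B3LYP-D3(BJ)/def2-SVP to M06-2X/def2-SVP//B3LYP-D3(BJ)/def2-SVP raises the barrier, counted from the reactant at its lowest located minimum, by 11.0 kcal/mol. In electronic energy in the gas phase, the change from B3LYP-D3(BJ)/def2-SVP to PBE0-D3(BJ)/def2-SVP//B3LYP-D3(BJ)/def2-SVP raises the barrier, counted from the reactant at its lowest located minimum, by 4.3 kcal/mol. In electronic energy in the gas phase, the change from B3LYP-D3(BJ)/def2-SVP to ωB97X-D/def2-TZVP//B3LYP-D3(BJ)/def2-SVP raises the barrier, counted from the reactant at its lowest located minimum, by 6.6 kcal/mol.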